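Notes on how these two molecules can join. In `C[N-:4][N+:7]#[C:8]C(F)(F)F` a methyl group sits on N4, N7 stands in the middle, and C8 bears a trifluoromethyl group. In `O=C(C(F)(F)F)[CH:2]=[CH2:9]` C2 bears a trifluoroacetyl group and C9 is a bare methylene end. N4 and C8 are the two ends that can bond, and C2 and C9 are the two alkene carbons. That leaves two orientations.

The substituted carbon at nitrogen path joins C8 to C9 and N4 to C2: C8-C9 forms, N4-C2 forms, and the product is `C[N:4]1[N:7]=[C:8](C(F)(F)F)[CH2:9][C@@H:2]1C(=O)C(F)(F)F`. The substituted carbon at carbon path joins C8 to C2 and N4 to C9: C8-C2 forms, N4-C9 forms, and the product is `C[N:4]1[CH2:9][C@@H:2](C(=O)C(F)(F)F)[C:8](C(F)(F)F)=[N:7]1`. Each product has a five-membered ring holding N4, N7, C8, C2 and C9. In each case C2-C9 drops to a single bond and N7-C8 drops to a double bond. The difference lies in where the trifluoroacetyl carbon ends up: beside N4 on one path, beside C8 and its trifluoromethyl group on the other.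

The forecaster reasoned that C8 would be the more nucleophilic end of the dipole. It thought that the trifluoromethyl group would dampen that character without reversing it. The forecaster argued that the alkene would accept electrons most readily at C9, because the acyl group would pull density toward itself through C2. A bond from C8 to C2 was thought to force the two fluorinated groups into contact. Pairing C8 with C9 and N4 with C2 should relieve that contact. The forecaster expected that the substituted carbon at nitrogen path would have the lower barrier, and it guessed a definite size for the gap.

Unless something else is named, an energy here is an electronic energy at ωB97M-V/def2-TZVP on geometries from B3LYP-D3(BJ)/def2-SVP in the gas phase, and a barrier is counted from the separated molecules. The blind forecast that the substituted carbon at nitrogen path would have the lower barrier holds: the barrier in electronic energy above the separated molecules at ωB97M-V/def2-TZVP//B3LYP-D3(BJ)/def2-SVP in the gas phase on the substituted carbon at nitrogen path, 0.2 kcal/mol, is lower than that on the substituted carbon at carbon path, 3.7 kcal/mol. As for the size of the gap, the blind forecast of 3.0 kcal/mol for the gap by which the substituted carbon at nitrogen path would lie below the other, both barriers taken in electronic energy above the separated molecules at ωB97M-V/def2-TZVP//B3LYP-D3(BJ)/def2-SVP in the gas phase, came out 0.5 kcal/mol too small, which counts as a hit.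

Back to the geometry at the two saddle points. In each the reacting atoms form a ring of five atoms, and the trifluoroacetyl carbonyl group is s-trans to the reacting C2-C9 double bond. Take the orientation that pairs C8 with C9. Its optimised structure has C8-C9 at 2.31 Å and N4-C2 at 2.59 Å at the transition state of the substituted carbon at nitrogen path. Across the fork, the computed structure shows C8-C2 at 2.43 Å and N4-C9 at 2.28 Å at the transition state of the substituted carbon at carbon path.

Now both paths side by side. The substituted carbon at nitrogen path is favoured over the substituted carbon at carbon path, of the paths computed, and the barrier in electronic energy above the separated molecules at ωB97M-V/def2-TZVP//B3LYP-D3(BJ)/def2-SVP in the gas phase of the substituted carbon at nitrogen path lies 3.5 kcal/mol below that of the substituted carbon at carbon path.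

The bond orders are of Wiberg's kind, in the IAO basis, at B3LYP-D3(BJ)/def2-SVP. With that settled, how far have the forming bonds come? The mean share of their change in bond order that the two forming bonds have made at the transition state of the substituted carbon at carbon path, 22%, and that at the transition state of the substituted carbon at nitrogen path, 17%, are about the same. The transition state is early in both paths. How evenly do the two forming bonds share the work? The synchronicity at the transition state of the substituted carbon at carbon path, 0.88, is larger than that at the transition state of the substituted carbon at nitrogen path, 0.67.

Now the reaction energies. The reaction energy in electronic energy between the separate, relaxed molecules of the two sides at ωB97M-V/def2-TZVP//B3LYP-D3(BJ)/def2-SVP in the gas phase on the substituted carbon at carbon path, -70.5 kcal/mol, and that on the substituted carbon at nitrogen path, -69.8 kcal/mol, are about the same.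

One last comparison of the two barriers. The barrier in electronic energy above the separated molecules at B3LYP-D3(BJ)/def2-SVP in the gas phase on the substituted carbon at carbon path, -2.0 kcal/mol, is higher than that on the substituted carbon at nitrogen path, -5.5 kcal/mol.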